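Look first at the two molecules as drawn. In the nitrone `C/[N+:6]([O-:1])=[CH:8]/c1ccccc1Cl`, C8 carries a hydrogen and a phenyl ring with a chlorine beside the point of attachment. N6 carries a methyl group and is bonded to both C8 and O1. In the alkyne `FC(F)(F)[C:2]#[CH:5]`, C2 carries the trifluoromethyl group and C5 carries a hydrogen. What has to meet what? C8 and O1 are the two reacting ends of the nitrone, with N6 between them. Each end needs one alkyne carbon, and the two alkyne carbons are plainly different. That leaves you two pairings.

On one path, called substituted carbon at carbon, C8-C2 and O1-C5 form: `C/[N+:6]([O-:1])=[CH:8]/c1ccccc1Cl.FC(F)(F)[C:2]#[CH:5]>>C[N:6]1[O:1][CH:5]=[C:2](C(F)(F)F)[C@H:8]1c1ccccc1Cl`. On the rival path, called substituted carbon at oxygen, C8-C5 and O1-C2 form: `C/[N+:6]([O-:1])=[CH:8]/c1ccccc1Cl.FC(F)(F)[C:2]#[CH:5]>>C[N:6]1[O:1][C:2](C(F)(F)F)=[CH:5][C@H:8]1c1ccccc1Cl`. Either way two bonds form, C2-C5 drops to a double bond and C8-N6 drops to a single bond. In both cases the reacting atoms form a ring of five atoms at the transition state.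

Which pairing would you choose from the structures alone? A blind forecaster reasoned that the filled orbital of the nitrone would meet the empty orbital of the alkyne. It reasoned that the trifluoromethyl group would pull density from C2, and that the empty orbital would be largest at C5. It thought that the filled orbital would weigh more on O1 than on C8. It argued that O1 should reach C5 and that C8 should take C2. The forecaster expected that the substituted carbon at carbon path would have the lower barrier.

Barriers are counted from the separated molecules; unless something else is named they are given in electronic energy, in the gas phase, at ωB97M-V/def2-TZVP//B3LYP-D3(BJ)/def2-SVP. Concerning the barriers of the two pairings, the blind forecast that the substituted carbon at carbon path would have the lower barrier does not hold: the barrier in electronic energy above the separated molecules at ωB97M-V/def2-TZVP//B3LYP-D3(BJ)/def2-SVP in the gas phase on the substituted carbon at oxygen path, 9.7 kcal/mol, and that on the substituted carbon at carbon path, 9.2 kcal/mol, are about the same.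

Now follow each path to its saddle point. By bond order is meant the Wiberg bond order in the IAO basis, at B3LYP-D3(BJ)/def2-SVP. The optimised structure of the substituted carbon at carbon path has lengths of 2.30 Å for C8-C2 and 1.98 Å for O1-C5 at the transition state of the substituted carbon at carbon path. How far have the bonds come there? The two forming bonds have made 31% of their change in bond order on average, and the calculation adds a synchronicity of 0.91 at the transition state of the substituted carbon at carbon path.

Turn now to the substituted carbon at oxygen path, where you find lengths of 2.21 Å for C8-C5 and 2.04 Å for O1-C2 at the transition state of the substituted carbon at oxygen path. On this path the two forming bonds have made 32% of their change in bond order on average, and the computed structure comes with a synchronicity of 0.97 at the transition state of the substituted carbon at oxygen path.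

Where does that leave the two barriers? Set side by side, the barrier in electronic energy above the separated molecules at ωB97M-V/def2-TZVP//B3LYP-D3(BJ)/def2-SVP in the gas phase of the substituted carbon at carbon path and that of the substituted carbon at oxygen path lie 0.5 kcal/mol apart, which counts as about the same. The substituted carbon at carbon path and the substituted carbon at oxygen path lie too close to name a winner.

What sets the two saddle points apart? Take the progress of the forming bonds: the mean share of their change in bond order that the two forming bonds have made at the transition state of the substituted carbon at oxygen path, 32%, and that at the transition state of the substituted carbon at carbon path, 31%, are about the same. How evenly do those two bonds move on each path? The synchronicity at the transition state of the substituted carbon at carbon path, 0.91, is smaller than that at the transition state of the substituted carbon at oxygen path, 0.97. And where do the saddle points stand along the reaction? The transition state is early in both paths.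

Now look at the far side of the reaction, at the two ring products: the reaction energy in electronic energy between the separate, relaxed molecules of the two sides at ωB97M-V/def2-TZVP//B3LYP-D3(BJ)/def2-SVP in the gas phase on the substituted carbon at oxygen path, -52.4 kcal/mol, is higher than that on the substituted carbon at carbon path, -54.9 kcal/mol. For one more comparison of the two paths, the barrier in electronic energy above the separated molecules at B3LYP-D3(BJ)/def2-SVP in the gas phase on the substituted carbon at oxygen path, 6.1 kcal/mol, is higher than that on the substituted carbon at carbon path, 4.8 kcal/mol.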